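`[H]/[N:8]=[C:5](/C=C)[C:3](=C)[CH2:1][NH2:9]`

A vinyl group sits on C5, a terminal methylene group sits on C3, and C1 carries the amino nitrogen N9 in the step `[H]/[N:8]=[C:5](/C=C)[C:3](=C)[CH2:1][NH2:9]>>[NH:9]=[CH2:1].C=C[C:5]([NH2:8])=[C:3]=C`. Sorted by what happens to the bonds, this step stands with steps that start from one molecule, from a public data set, recomputed alike, in which likewise a hydrogen-nitrogen bond forms, a carbon-carbon bond breaks, a hydrogen-nitrogen bond breaks, a carbon-carbon single bond becomes a double bond, a carbon-nitrogen single bond becomes a double bond and a carbon-nitrogen double bond becomes a single bond. The sorting looks at the changing bonds and at which of them share an atom, at nothing beyond in the molecule; the members hold up to 10 non-hydrogen atoms.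

What is the reactant? It is the open-chain molecule `[H]/[N:8]=[C:5](/C=C)[C:3](=C)[CH2:1][NH2:9]`. N9 is an amino nitrogen that holds H9 and a second hydrogen, and it is bonded to the methylene carbon C1. C1 is bonded to C3, and C3 to C5. C5 carries the imine nitrogen N8 by a double bond, and N8 bears one hydrogen.

Which bonds change? N9-H9 breaks and N8-H9 forms. C1-C3 breaks, and the carbon skeleton is cut there. C1-N9 rises to a double bond, C5-C3 rises to a double bond, and C5-N8 drops to a single bond.

Which atoms take part at the saddle point? There the reacting atoms H9, N8, C5, C3, C1 and N9 form a ring of six atoms.

What comes out? Two molecules do: the imine `C=N` and the allene `C=[C:3]=[C:5]([NH2:8])C=C`, whose amino group stands on C5 and whose C3 bears two double bonds.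

How high is the barrier of this step, and where does it stand among its like?

On geometries from B3LYP-D3(BJ)/def2-SVP throughout: electronic energies in the gas phase, with barriers from the minimum at the reactant end of the path. Between B3LYP-D3(BJ)/def2-SVP and ωB97M-V/def2-TZVP this step's barrier moves by +7.7 kcal/mol: from 53.8 kcal/mol to 61.5 kcal/mol. Of its class 46 steps are computed alike: for them that move has a median of +7.7 kcal/mol, and eight of ten lie between +5.1 kcal/mol and +9.6 kcal/mol: this step lies inside that span. What to allow for on a next step of this class computed alike: 2.6 kcal/mol around the barrier at B3LYP-D3(BJ)/def2-SVP with the class's median added, as in eight of ten or more of these steps. This step's own barriers, 53.8 kcal/mol at B3LYP-D3(BJ)/def2-SVP and 61.5 kcal/mol at ωB97M-V/def2-TZVP, differ by 7.7 kcal/mol; adding the median gives 61.5 kcal/mol and leaves 0.0 kcal/mol: within the allowance. The 46 steps counted include this step.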